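In `C[CH:6]([NH:8][CH:4]=[C:2]=[O:3])[CH2:5]O>>C/[CH:6]=[NH+:8]/[CH:4]=[C:2](/[O-:3])[CH2:5]O`, C6 on the left carries a methyl group, a hydrogen, the nitrogen N8 and C5, the carbon of a hydroxymethyl group. N8 holds one hydrogen and links C6 to C4. C4 bears a hydrogen and is double-bonded to C2, and C2 is double-bonded to O3. C2 has no other substituent on this side of the arrow. So C6 and C2 stand apart in the chain, joined through N8 and C4.

What has to change between the two drawings? On the right, the hydroxymethyl group stands on C2, and C6 bears only the methyl group and a hydrogen besides N8. C5-C2 forms and C6-C5 breaks in the same step. C6-N8 rises to a double bond and C2-O3 drops to a single bond. The product as drawn has a formal positive charge on N8 and a formal negative charge on O3.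

At which level was the path located? The saddle point and the minima on both sides were optimised at B3LYP-D3(BJ)/def2-SVP. The other two levels, B3LYP/def2-SVP and ωB97M-V/def2-TZVP, are single points on those geometries.

How much does the barrier for this shift of C5 depend on the level? What follows is electronic energy at B3LYP-D3(BJ)/def2-SVP in the gas phase wherever nothing else is named, with each barrier counted from the minimum at the reactant end of the path. The level with the same basis set comes up at the start. In electronic energy in the gas phase, the change from B3LYP-D3(BJ)/def2-SVP to B3LYP/def2-SVP//B3LYP-D3(BJ)/def2-SVP raises the barrier, counted from the minimum at the reactant end of the path, by 1.5 kcal/mol. Next stands the level that differs in both functional and basis set. In electronic energy in the gas phase, the change from B3LYP-D3(BJ)/def2-SVP to ωB97M-V/def2-TZVP//B3LYP-D3(BJ)/def2-SVP raises the barrier, counted from the minimum at the reactant end of the path, by 5.6 kcal/mol.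

How high is the barrier itself? In the calculation, on the geometries optimised at B3LYP-D3(BJ)/def2-SVP, the saddle point's and those of the minima on both sides, the barrier in electronic energy above the minimum at the reactant end of the path in the gas phase comes to 45.7 kcal/mol at B3LYP-D3(BJ)/def2-SVP, 47.2 kcal/mol at B3LYP/def2-SVP and 51.3 kcal/mol at ωB97M-V/def2-TZVP.

And what separates the structures at the two ends of the path? For this pair of minima the calculation has a reaction energy in electronic energy between the minima at the two ends of the path at B3LYP-D3(BJ)/def2-SVP in the gas phase that comes to 1.8 kcal/mol. Next comes a reaction energy in electronic energy between the minima at the two ends of the path at B3LYP/def2-SVP//B3LYP-D3(BJ)/def2-SVP in the gas phase that comes to 0.9 kcal/mol. The remaining entry is a reaction energy in electronic energy between the minima at the two ends of the path at ωB97M-V/def2-TZVP//B3LYP-D3(BJ)/def2-SVP in the gas phase that comes to 10.2 kcal/mol.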